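`COC[C@H:4]1[CH2:2][C@H:9]2[CH:3]=[CH:6][C@@H:10]1[CH:5]=[CH:11]2`

A methoxymethyl group sits on C4 of the bicyclic reactant, and its neighbour C2 is a methylene carbon: `COC[C@H:4]1[CH2:2][C@H:9]2[CH:3]=[CH:6][C@@H:10]1[CH:5]=[CH:11]2>>COC[CH:4]=[CH2:2].[cH:9]1[cH:3][cH:6][cH:10][cH:5][cH:11]1`. The step drawn here, read from left to right, is a retro-Diels-Alder loss of an alkene from a bicyclooctadiene to an arene. The reactant, `COC[C@H:4]1[CH2:2][C@H:9]2[CH:3]=[CH:6][C@@H:10]1[CH:5]=[CH:11]2`, has two bridgehead carbons, C9 and C10, each bearing one hydrogen. Three two-carbon bridges link them: C3 and C6 joined by a double bond, C5 and C11 joined by a double bond, and the saturated pair C2 and C4. In the saturated bridge, C2 is bonded to C9 and C4 to C10. Two separate molecules stand on the product side. One is allyl methyl ether, `[CH2:2]=[CH:4]COC`, in which C4-C2 rises to a double bond. The other is benzene, `[cH:9]1[cH:3][cH:6][cH:10][cH:5][cH:11]1`, a six-membered ring of C9, C3, C6, C10, C5 and C11. Two bonds break, C9-C2 and C10-C4, and no new bond joins atoms that were unbonded in the reactant. C9-C3, C9-C11, C6-C10 and C10-C5, drawn single in the reactant, gain double-bond character. C3-C6 and C5-C11, drawn double in the reactant, become ring bonds of benzene. The comparison is of electronic energies in the gas phase; one set of geometries, optimised at B3LYP-D3(BJ)/def2-SVP, serves both levels; a reaction energy is the difference between the separate, relaxed molecules of the two sides. For this step the calculation gives a reaction energy of -3.9 kcal/mol at B3LYP-D3(BJ)/def2-SVP and of -10.2 kcal/mol at B3LYP-D3(BJ)/def2-TZVP: the reaction energy shifts by -6.3 kcal/mol. In this class, with 149 steps counted, the same change of level shifts the reaction energy by -6.1 kcal/mol in the median, by -6.6 kcal/mol to -5.8 kcal/mol in eight of ten; this step, one of those counted, lies inside that span. For a further step in this class, the reaction energy at B3LYP-D3(BJ)/def2-TZVP is estimated as the one at B3LYP-D3(BJ)/def2-SVP less 6.1 kcal/mol, with a margin of 0.5 kcal/mol (how far that span reaches from its median); the margin is on the shift between the two levels alone, not on how accurate either level is. Worked on this step, -3.9 kcal/mol less 6.1 kcal/mol makes -10.0 kcal/mol; at B3LYP-D3(BJ)/def2-TZVP the calculation gives -10.2 kcal/mol, 0.2 kcal/mol away, inside the margin. With the geometries unchanged, a better level, ωB97M-V/def2-TZVP, gives this step a reaction energy of +0.6 kcal/mol.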